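At the reactant end of the path there are two partners, each with its bonds as drawn. The whole change, reacting atoms labelled, runs `COC[CH2:7][OH:3].C/[N:6]=[CH:8]/CC(F)F>>COC[CH:7]=[O:3].C[NH:6][CH2:8]CC(F)F`. Taken one by one, the alcohol is `COC[CH2:7][OH:3]` and the imine is `C/[N:6]=[CH:8]/CC(F)F`; they turn into `COCC=O` and `CNCCC(F)F`. No other reagent appears in the drawing.

As drawn, from left to right, this step is an uncatalysed transfer of two hydrogens from an alcohol to an imine.

Start with the alcohol. O3 carries H3, and C7, the carbon joined to O3, carries H7; the next carbon along the chain bears a methoxy group. Now the imine. N6 is double-bonded to C8. N6 has a methyl group, and C8 has a methylene group that leads on to a carbon with two fluorines.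

Reading across the arrow, two bonds break, H7-C7 and O3-H3. Two bonds form, H7-C8 and H3-N6. H7 goes from carbon to carbon, and H3 goes from oxygen to nitrogen. C7-O3 rises to a double bond, and C8-N6 drops to a single bond. The alcohol leaves as an aldehyde, the imine as a secondary amine. What a chemist wants to know is what this costs and where on the path the top lies.

For the numbers that come, the level is B3LYP-D3(BJ)/def2-SVP in the gas phase, the energies are given in electronic energy and a barrier is counted from the complex of the two partners, unless something else is named. Throughout, by bond order is meant the Wiberg bond order in the IAO basis.

In the calculation, watch H7 against C7 and C8, and H3 against O3 and N6: 1% into the stretch of the path in which the bonds change, the electronic energy at B3LYP-D3(BJ)/def2-SVP in the gas phase stands at 10.8 kcal/mol above the complex of the two partners; H7-C8 is 1.97 Å long (bond order 0.04), H3-N6 is 1.68 Å long (0.13), H7-C7 is 1.11 Å long (0.89), O3-H3 is 0.99 Å long (0.74).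

Where does the transition state lie? 48% of the stretch of the path in which the bonds change lies before the transition state.

How high does it stand? The calculation puts it at a barrier of 28.6 kcal/mol in electronic energy above the complex of the two partners at B3LYP-D3(BJ)/def2-SVP in the gas phase. Taken to the second level, the same step has a barrier of 34.8 kcal/mol in electronic energy above the complex of the two partners at ωB97M-V/def2-TZVP//B3LYP-D3(BJ)/def2-SVP in the gas phase.

What do H7 and H3 have around them at that point? 48% into the stretch of the path in which the bonds change, the electronic energy at B3LYP-D3(BJ)/def2-SVP in the gas phase stands at 28.6 kcal/mol above the complex of the two partners; H7-C8 is 1.53 Å long (bond order 0.32), H3-N6 is 1.15 Å long (0.59), H7-C7 is 1.26 Å long (0.59), O3-H3 is 1.35 Å long (0.30).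

Is this transition state early or late? Early or late is judged here by the bond orders: on average the four forming and breaking bonds have come 49% of their way at the transition state (early under 40%, late over 60%), which makes it central; the place on the way, in per cent of the stretch, is a second measure.

Along the path the bonds change in one stage.

Now read the same four bonds from the side of C8 and N6, the atoms taking up H7 and H3: 94% into the stretch of the path in which the bonds change, the electronic energy at B3LYP-D3(BJ)/def2-SVP in the gas phase stands at 7.6 kcal/mol above the complex of the two partners; H7-C8 is 1.12 Å long (bond order 0.85), H3-N6 is 1.02 Å long (0.86), H7-C7 is 1.87 Å long (0.07), O3-H3 is 1.80 Å long (0.05).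

From the point at 94% of that stretch the energy has 8.4 kcal/mol yet to fall to the minimum at the product end of the path. The whole step comes to a reaction energy of -0.8 kcal/mol in electronic energy between the minima at the two ends of the path at B3LYP-D3(BJ)/def2-SVP in the gas phase.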